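`c1ncn(c1C[N:5]1[C@H](CN(c2ccc(cc2)Cl)C(=O)C1)CCCC)Cc1ccc(cc1)C#N.O=C([CH2:9][Cl:2])NC`

One bond to make and one to break, N5-C9 and C9-Cl2, in this reaction: `c1ncn(c1C[N:5]1[C@H](CN(c2ccc(cc2)Cl)C(=O)C1)CCCC)Cc1ccc(cc1)C#N.O=C([CH2:9][Cl:2])NC>>CCCC[C@H]1CN(c2ccc(Cl)cc2)C(=O)C[N@@+:5]1(Cc1cncn1Cc1ccc(C#N)cc1)[CH2:9]C(=O)NC.[Cl-:2]`. What happens here is a displacement of halide from an alkyl halide by a tertiary amine. What does the drawing settle, and what does it leave open? The substrate holds a six-membered ring in which one nitrogen bears a chlorophenyl group and is bonded to an amide carbonyl. N5 is the other ring nitrogen, and one ring carbon next to it carries a butyl chain. The remaining substituent on N5 is a methylene joined to a second ring with two nitrogens, and that ring bears a benzyl group with a cyano group on it. C9, in the chloroacetamide, is a methylene carbon bonded to Cl2 and to the amide carbonyl carbon. The chlorine on the aryl group stays in place as drawn; Cl2 alone leaves. In the product N5 bears four carbons and a formal positive charge, and Cl2 is a chloride ion. All of that is connectivity. What has to be known next is the geometry of the saddle point: how long are the two bonds there, and how straight is the line through N5, C9 and Cl2? The optimised structure shows an N5-C9 length of 2.01 Å and C9-Cl2 at 2.37 Å at the saddle point. The three atoms stand with N5-C9-Cl2 at 166° at the transition state. Those lengths need a reference: what is each bond where it exists as drawn? The computation shows C9-Cl2 at 1.79 Å at the path's start and N5-C9 measuring 1.51 Å at the path's product end. And how much bonding do the stretched lengths carry? Here, GFN2-xTB gave both the charges and the Wiberg bond orders. The transition state shows a bond order of 0.39 for N5-C9 in the transition state and a bond order of 0.47 for C9-Cl2. Which partner gives up electrons to the other? The substrate has given up charge at the saddle point, and the chloroacetamide has taken up charge at the saddle point. How high is the step? For this question, gas-phase electronic energy is meant, measured from the complex of both partners, if nothing else is said. The origin of both energies and geometries is OrbMol v2, which is a neural network potential. In the calculation the step carries a 35.7 kcal/mol barrier. The barrier comes from one starting conformer. The potential stands in for ωB97M-V with def2-TZVPD.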